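The hydrogen member is `[CH:1]#[N+:3][S-:7].CS[CH:4]=[CH2:9]>>CS[C@@H:4]1[S:7][N:3]=[CH:1][CH2:9]1`, and the 2-fluorophenyl member is `Fc1ccccc1[C:1]#[N+:3][S-:7].CS[CH:4]=[CH2:9]>>CS[C@H:4]1[S:7][N:3]=[C:1](c2ccccc2F)[CH2:9]1`. The two reactions shown share their class: either one, taken from left to right as drawn, is a 1,3-dipolar cycloaddition of a nitrile sulfide to an alkene.

Both reactions have the same alkene on the left-hand side: its C4 carries a methylthio group through sulfur, and its C9 is a methylene end. Each left-hand side pairs this alkene with a nitrile sulfide, the chain of C1, N3 and S7, which has a positive formal charge on N3 and a negative one on S7. The right-hand side of each reaction is one neutral molecule that holds a five-membered ring. That ring runs from S7 through N3, C1, C9 and C4 back to S7, with the methylthio group on C4. Two bonds form, C1-C9 and S7-C4. C9-C4 drops to a single bond, and C1-N3, drawn triple on the left-hand side, is drawn double on the right-hand side. No bond is broken outright, and the formal charges on N3 and S7 are gone. The one group that is changed sits on C1, an atom whose bonds change, on both sides of the reaction. In the hydrogen member that group is a hydrogen atom. In the 2-fluorophenyl member it is a 2-fluorophenyl group, joined to C1 through a ring carbon, with its fluorine on the adjacent ring carbon.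

Gas phase and electronic energy are common to the four reaction energies; reactants and products keep the structures optimised at B3LYP-D3(BJ)/def2-SVP, at whichever level their energy is computed; a difference of 1.0 kcal/mol or less is too close to call; above that, the lower reaction energy is the more negative or less positive one; for both members the reaction energy is taken between the separate, relaxed molecules of the two sides, right-hand side less left-hand side. The hydrogen member's reaction energy at B3LYP-D3(BJ)/def2-SVP amounts to -48.3 kcal/mol, the 2-fluorophenyl member's to -45.1 kcal/mol; the difference comes to 3.2 kcal/mol, and the lower value belongs to the hydrogen member. The reaction energies at ωB97M-V/def2-TZVP are -54.5 kcal/mol (the hydrogen member) and -52.2 kcal/mol (the 2-fluorophenyl member); the hydrogen member's reaction energy is the lower of the two, by 2.3 kcal/mol. The difference, the 2-fluorophenyl member's reaction energy less the hydrogen member's, is itself a reaction energy: that of a formal exchange, the 2-fluorophenyl member's reaction run forwards and the hydrogen member's run backwards. As the level changes, the hydrogen member's reaction energy shifts by -6.2 kcal/mol, the 2-fluorophenyl member's by -7.1 kcal/mol; the difference reads +3.2 kcal/mol at B3LYP-D3(BJ)/def2-SVP and +2.3 kcal/mol at ωB97M-V/def2-TZVP and so changes by 0.9 kcal/mol. From 621 reactions of this class 1,131 pairs were formed and counted: by size, reaction energies shift by 7.4 kcal/mol in the median and differences change by 0.5 kcal/mol; eight in ten differences change by no more than 1.1 kcal/mol; ranking is possible at B3LYP-D3(BJ)/def2-SVP for 879 pairs: at ωB97M-V/def2-TZVP the ranking comes out the same in 798, opposite in none, too close to call in 81; this pair was itself counted. If the pair is a new one of this class, estimate the difference at ωB97M-V/def2-TZVP by the one at B3LYP-D3(BJ)/def2-SVP; eight times out of ten the two lie within 1.1 kcal/mol; the ranking is kept in 798 of 879 ranked pairs; for a single reaction energy the median shift is 7.4 kcal/mol, two times the difference's 0.5 kcal/mol or more; what is measured is the change of level, not the error of either level. This pair's own difference changes by 0.9 kcal/mol between the two settings, within the rule's 1.1 kcal/mol; the ranking is the same both times: the hydrogen member lies lower at B3LYP-D3(BJ)/def2-SVP and at ωB97M-V/def2-TZVP.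

How often such an estimate holds was counted on some computed cases of the class; for further cases it may hold less often.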